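Let us put both reactants on the board and read what sits where. The small partner, `N=[C:1]=[CH2:4]`, is a cumulated chain: C1 in the middle, doubly bonded to a nitrogen on one side and to the methylene carbon C4 on the other. The other partner, `[H]/N=C(/N)[C:3](=O)[CH3:9]`, has a carbonyl carbon, C3, which carries its oxygen, the methyl carbon C9 and an amidine carbon bearing an amino group and an imine nitrogen. Now the product, `[H]/N=[C:1](/[CH2:4][C:3](=O)/C(N)=N\[H])[CH3:9]`. There C4 is a methylene bridge between C1 and C3, and the methyl C9 sits on C1, which keeps its imine nitrogen.

So the bookkeeping is this. C4-C3 forms. C9-C1 forms. C9-C3 breaks. C4-C1 drops to a single bond. In effect the methyl group is handed from the carbonyl carbon to the central carbon of the small partner, and the four reacting atoms C1, C4, C3 and C9 form a ring of four at the transition state.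

What do we want to know about that ring? How close are the atoms of the two new bonds, how stretched is the bond that holds the methyl group, and how far has each bond come?

The RGD1 data set reports no path followed from this saddle point at a DFT level; it assigned the saddle point to this reaction with a trained classifier. The saddle point and the energies are the set's: electronic energies at B3LYP-D3/TZVP in the gas phase, each side as the set optimised it, each molecule on its own. Ours, at B3LYP-D3(BJ)/def2-SVP on the set's geometries, are the bond orders (Wiberg, IAO basis) and the IAO charges.

For the distances, the optimised saddle point shows 1.59 Å for C4-C3 and 2.31 Å for C9-C1 and 1.92 Å for C9-C3 at the transition state. The bond orders say how far each change has come: C4-C3 has made 85% of its change in bond order, and C9-C1 has made 22% of its change in bond order. For the bond being given up, C9-C3 has made 45% of its change in bond order. Setting the two new bonds side by side, at the transition state, C9-C1 is less advanced than C4-C3. The former double bond of the small partner shows a bond order of 1.12 for C4-C1 at the transition state. Does the saddle point look like one side or the other? Over the whole ring, the three forming and breaking bonds have made 51% of their change in bond order on average, and the transition state is central.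

How high is the climb for handing a methyl group around a ring of four atoms? The calculation gives a barrier above the separate reactants that comes to 59.1 kcal/mol. How do the two sides compare? The computed balance is a reaction energy of -26.9 kcal/mol. And the way back? There stands a reverse barrier above the product that comes to 85.9 kcal/mol.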